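Bonds to make in `CC(=O)[CH:6]=[N+:5]=[N-:4].CS(=O)(=O)[C:3]#[N:7]>>CC(=O)[C@H:6]1[N:5]=[N:4][N:7]=[C:3]1S(C)(=O)=O`: C6-C3 and N4-N7.

The step drawn here, read from left to right, is a 1,3-dipolar cycloaddition of a diazo compound to a cyano group.

Left side, two molecules. One is the diazo ketone `CC(=O)[CH:6]=[N+:5]=[N-:4]`. Its diazo unit is a chain of three atoms, C6, N5 and N4, with N4 at the open end. N5 is drawn with a formal positive charge and N4 with a formal negative one. The acetyl group stands on C6, its carbonyl carbon bonded directly to that atom. The other molecule is the sulfonyl cyanide `CS(=O)(=O)[C:3]#[N:7]`, where C3 and N7 are the carbon and nitrogen of the cyano group. The methylsulfonyl group stands on C3, its sulfur bonded directly to that carbon.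

Nothing breaks outright on the drawing: C6-N5 drops to a single bond, and C3-N7 drops from a triple to a double bond. Both new bonds are drawn single.

Right side, one molecule, `CC(=O)[C@H:6]1[N:5]=[N:4][N:7]=[C:3]1S(C)(=O)=O`: a ring of five atoms, two carbons and three nitrogens, running C6, N5, N4, N7, C3. N5 and N4 share the ring's one nitrogen-nitrogen double bond. The product carries no formal charges. C6 is the ring's one saturated atom, a stereocentre drawn with a single configuration.

Throughout this class two molecules become one; both reaction energies are taken between the separate, relaxed molecules of the two sides, the reactant side's energy being taken off the product side's; energies, geometries and harmonic frequencies alike come from B3LYP-D3(BJ)/def2-SVP, gas phase. This step's reaction energy: -14.4 kcal/mol in electronic energy, -11.0 kcal/mol with zero-point energy; the correction is +3.4 kcal/mol. Every vibration keeps some energy even at absolute zero, its zero-point energy; one molecule made from two has more vibrations than the two had together. Taking every class together, over 22,029 computed steps in which two molecules become one, none larger than 28 non-hydrogen atoms, the corrections centre on a median of +4.5 kcal/mol, with four in five between +3.4 kcal/mol and +5.6 kcal/mol; for a step whose class is not counted, that gives: electronic reaction energy plus 4.5 kcal/mol, margin 1.1 kcal/mol. That count is mostly of cycloadditions, though, and a whole class of any kind can lie outside its margin. For the 63 steps counted in this class alone the correction has a median of +4.0 kcal/mol and spans +3.2 kcal/mol to +4.6 kcal/mol in four cases of five; this step lies inside that range. The class's rule gives a further step's reaction energy with zero-point energy as its electronic reaction energy plus 4.0 kcal/mol, give or take 0.8 kcal/mol (how far that range reaches from its median); such a margin covers the correction alone and says nothing of how accurate either reaction energy is. On this step, by the count of molecules alone, -14.4 kcal/mol plus 4.5 kcal/mol gives -9.9 kcal/mol, 1.1 kcal/mol from the computed -11.0 kcal/mol: inside the count's margin of 1.1 kcal/mol. With the class known, -14.4 kcal/mol plus 4.0 kcal/mol comes to -10.4 kcal/mol, which leaves 0.6 kcal/mol to the computed -11.0 kcal/mol, inside the class's margin of 0.8 kcal/mol; here the class's rule comes nearer.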